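Shown `COC(C[S:3]C)OC.C=C[CH2:8][Cl:7]>>C=C[CH2:8][S@+:3](C)CC(OC)OC.[Cl-:7]`, the forecaster thought of the sulfur reaching C8 from the side opposite to chlorine, with the old bond going in the same motion. The step drawn here, read from left to right, is a bimolecular alkylation of a sulfide by an alkyl halide to a sulfonium salt. Partner A is `COC(C[S:3]C)OC`, which bears S3, and partner B is `C=C[CH2:8][Cl:7]`, which bears Cl7 and C8.

Before any estimate, what can be read off the drawing? S3 is joined to a methyl group and to a methylene group, and that methylene is joined to a carbon with two methoxy groups. C8 carries Cl7 and stands next to a vinyl group. S3-C8 forms and C8-Cl7 breaks. The left side is neutral, and the right side holds a sulfonium cation with a chloride anion.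

What might such a drawing suggest about the barrier? The forecaster reasoned that the vinyl group should help, since the orbital developing at C8 would be conjugated with the double bond. That help would lower the barrier relative to a simple primary alkyl chloride. The forecaster argued that the two alkoxy groups would withdraw electron density by induction, and that the sulfur would then be a little less nucleophilic. It judged this sulfur a weak nucleophile, and it expected the charge separation between two neutral molecules to count against the step. The forecaster concluded with a single figure for the barrier, a balance of that help against those burdens.

What of the geometry? The forecaster pictured a central saddle point, since both bonds would change in one concerted motion. Sulfur should be soft and polarisable, and it should suit a soft allylic carbon, so the forming bond would stay long at that point. The forecaster expected C8-Cl7 to be stretched there, and it guessed a length for each of the two bonds.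

What has to be known first is where the atoms stand. Take C8-Cl7, the bond that is lost. The calculation has C8-Cl7 measuring 1.86 Å at the reactant end of the path. Next comes C8-Cl7 measuring 2.47 Å at the transition state. The forecast of 2.40 Å for C8-Cl7 is 0.07 Å shorter than the calculated value and counts as a hit.

And the bond that forms? The optimised geometries offer S3-C8 measuring 1.86 Å at the product end of the path and S3-C8 measuring 2.64 Å at the transition state. The forecast of 2.50 Å for S3-C8 is 0.14 Å shorter than the calculated value and counts as a hit.

Cost is the next question, and cost needs a convention. The level is ωB97M-V/def2-TZVP//B3LYP-D3(BJ)/ma-def2-SVP (with p functions on hydrogen) in a conductor-like polarizable continuum model of acetonitrile and the energies are given in electronic energy, unless something else is named; a barrier is counted from the separated molecules; the geometries were optimised in that medium too. Does the step pay for itself at all? The comparison of the two sides yields a reaction energy of -0.8 kcal/mol in electronic energy between the separate, relaxed molecules of the two sides at ωB97M-V/def2-TZVP//B3LYP-D3(BJ)/ma-def2-SVP (with p functions on hydrogen) in a conductor-like polarizable continuum model of acetonitrile.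

How high is the pass between them? One answer is a barrier in electronic energy above the separated molecules at B3LYP-D3(BJ)/ma-def2-SVP (with p functions on hydrogen) in a conductor-like polarizable continuum model of acetonitrile that comes to 6.4 kcal/mol. The second answer is a barrier in electronic energy above the separated molecules at ωB97M-V/def2-TZVP//B3LYP-D3(BJ)/ma-def2-SVP (with p functions on hydrogen) in a conductor-like polarizable continuum model of acetonitrile that comes to 17.5 kcal/mol. The blind forecast of 20.0 kcal/mol for the barrier in electronic energy above the separated molecules at ωB97M-V/def2-TZVP//B3LYP-D3(BJ)/ma-def2-SVP (with p functions on hydrogen) in a conductor-like polarizable continuum model of acetonitrile lies 2.5 kcal/mol over the calculated value.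

Which partner pays for reaching the saddle point? The electronic distortion energy of partner A at B3LYP-D3(BJ)/ma-def2-SVP (with p functions on hydrogen) in a conductor-like polarizable continuum model of acetonitrile, 1.4 kcal/mol, is smaller than that of partner B, 17.3 kcal/mol. Against that stands an electronic interaction energy of -12.4 kcal/mol between the two distorted partners at the transition state at B3LYP-D3(BJ)/ma-def2-SVP (with p functions on hydrogen) in a conductor-like polarizable continuum model of acetonitrile.

Which pair of frontier orbitals lies closer in energy? The gap from the HOMO of partner B to the LUMO of partner A at B3LYP-D3(BJ)/ma-def2-SVP (with p functions on hydrogen), 7.9 eV, is larger than the gap from the HOMO of partner A to the LUMO of partner B at B3LYP-D3(BJ)/ma-def2-SVP (with p functions on hydrogen), 5.3 eV. The orbitals behind the second of those gaps are the HOMO of partner A at -6.3 eV at B3LYP-D3(BJ)/ma-def2-SVP (with p functions on hydrogen) and the LUMO of partner B at -1.0 eV at B3LYP-D3(BJ)/ma-def2-SVP (with p functions on hydrogen).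

One question remains, and it concerns the shape of the saddle point. The bond orders are of Wiberg's kind, in the IAO basis, at B3LYP-D3(BJ)/ma-def2-SVP (with p functions on hydrogen). The calculation has a bond order of 0.28 for S3-C8 at the transition state and a bond order of 0.36 for C8-Cl7. How do those values stand against the two ends of the path? S3-C8 has covered 30% of the way to its product bond order, and C8-Cl7 has covered 61% of the way to its product bond order. The two forming and breaking bonds have made 46% of their change in bond order on average. The same structure has a synchronicity of 0.66 at the transition state. The path runs in one stage. At the transition state, C8-Cl7 is further along than S3-C8. The blind forecast that the transition state would be central holds: the saddle point is central.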